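`CO[C:1]1=[CH:2][CH:6]=[CH:8]C1.O=[N+]([O-])[CH:9]=[CH2:5]`

Both reactions use the same diene, `CO[C:1]1=[CH:2][CH:6]=[CH:8]C1`, a five-membered ring with a methoxy group on C1 and a ring methylene between C1 and C8. Its partner in each case is an alkene with a methylene end, C5, and a substituted carbon, C9. Two bonds form, C1-C5 and C8-C9, and a new six-membered ring closes across the ends of the diene. C2-C6 rises to a double bond, while C1-C2, C6-C8 and C5-C9 each drop to a single bond. At the transition state the reacting atoms form a ring of six atoms, and the approach is exo in both reactions.

The one difference is the group on C9: `[CH2:5]=[CH:9][N+](=O)[O-]` carries a nitro group, `[CH2:5]=[CH:9]C=O` a formyl group. That group stands directly on an atom that takes a new bond, and one atom away from C5, which takes the other. What does the swap do to the barrier? What happens at each new bond?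

For the energies here, barriers are counted from the separated molecules; unless something else is named they are given in electronic energy, in the gas phase, at ωB97M-V/def2-TZVP//B3LYP-D3(BJ)/def2-SVP. In the calculation, from the nitro member to the formyl member the barrier in electronic energy above the separated molecules at ωB97M-V/def2-TZVP//B3LYP-D3(BJ)/def2-SVP in the gas phase goes up by 1.6 kcal/mol, from 12.9 kcal/mol to 14.5 kcal/mol. The optimised structures come with a second pair of barriers: the barrier in electronic energy above the separated molecules at B3LYP-D3(BJ)/def2-SVP in the gas phase for the nitro member, 6.3 kcal/mol, is lower than that for the formyl member, 8.2 kcal/mol.

Now the two transition states, beginning at the carbon that carries the group. How long is the new bond there? C8-C9 at the transition state of the formyl member, 2.36 Å, is longer than that bond at the transition state of the nitro member, 2.28 Å. At the other end of the alkene, C5 meets C1, and C1-C5 at the transition state of the nitro member, 2.15 Å, is longer than that bond at the transition state of the formyl member, 2.08 Å. Next, set the two new bonds against each other, one structure at a time. C8-C9 at the transition state of the nitro member, 2.28 Å, is longer than C1-C5, 2.15 Å, and C8-C9 at the transition state of the formyl member, 2.36 Å, is longer than C1-C5, 2.08 Å.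

Bond orders offer a second view of these two bonds, and bond orders are Wiberg bond orders in the IAO basis, at B3LYP-D3(BJ)/def2-SVP. How far has each bond moved in the two structures? The two members are about the same in the share of its change in bond order that C1-C5 has made and the share of its change in bond order that C8-C9 has made, all at the transition state. Where do the structures stand on the path? The transition state is early in both members.

The step ends in the bicyclic product, `CO[C@]12C=C[C@H](C1)[C@H]([N+](=O)[O-])C2` with the nitro group and `CO[C@]12C=C[C@H](C1)[C@H](C=O)C2` with the formyl group. Comparing the two ends, the calculation has it that the reaction energy in electronic energy between the separate, relaxed molecules of the two sides at ωB97M-V/def2-TZVP//B3LYP-D3(BJ)/def2-SVP in the gas phase for the formyl member, -26.1 kcal/mol, is higher than that for the nitro member, -31.2 kcal/mol.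

Does the barrier go along with the C8-C9 distance at the transition state in this pair?

In this pair the lower barrier in electronic energy above the separated molecules at ωB97M-V/def2-TZVP//B3LYP-D3(BJ)/def2-SVP in the gas phase goes with the shorter C8-C9 distance at the transition state.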